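`CO[C:9]1=[CH:5][C@@H:2]2[O:10][C:1](=O)[C@H:8]1[C:6](C)=[C:4]2C>>CO[c:9]1[cH:5][cH:2][c:4](C)[c:6](C)[cH:8]1.O=[C:1]=[O:10]`

`C[C:6]1=[C:4](C)[C@@H:2]2[CH:5]=[C:9](C(F)(F)F)[C@H:8]1[C:1](=O)[O:10]2>>O=[C:1]=[O:10].C[c:6]1[cH:8][c:9](C(F)(F)F)[cH:5][cH:2][c:4]1C`

The two reactions drawn here belong to one class: read from left to right, each is a retro-Diels-Alder loss of carbon dioxide from the bicyclic adduct of a 2-pyrone and an alkyne.

The two reactants differ in one group: C9 bears a methoxy group in the methoxy member and a trifluoromethyl group in the trifluoromethyl member. Everything else in the drawing is common to both members. Each reactant is a bicyclic lactone in which three bridges of two atoms each join the bridgehead carbons C2 and C8. One bridge is the C9-C5 double bond, with a hydrogen on C5; a second is the C6-C4 double bond, with a methyl group on each of C6 and C4; the third is the lactone unit, ring oxygen O10 bonded to the carbonyl carbon C1. In both members two bonds break, C8-C1 and C2-O10, and no bond forms. O10-C1 rises to a double bond, and C1 keeps its carbonyl oxygen, which gives carbon dioxide as one product in each member. The changed group stands on neither end of a breaking bond: C9 is bonded directly to the bridgehead C8, an end of C8-C1, and lies two bonds from C2 through C5. The other product is a benzene ring whose six carbons run C2, C4, C6, C8, C9, C5; it carries the two methyl groups on C4 and C6, hydrogens on C2, C5 and C8, and on C9 the methoxy group in the methoxy member or the trifluoromethyl group in the trifluoromethyl member.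

All barriers here come from one level, B3LYP-D3(BJ)/def2-SVP, in the gas phase; the geometries come from B3LYP-D3(BJ)/def2-SVP for both kinds of energy, the harmonic frequencies from the same level; which barrier is the lower is said only for gaps over 1.0 kcal/mol; either member's barrier starts from the reactant at its lowest located minimum; the free energies are for 298.15 K, each molecule taken as an ideal gas at 1 atm.

The barriers in electronic energy are 13.4 kcal/mol for the methoxy member and 16.3 kcal/mol for the trifluoromethyl member: the two lie 2.9 kcal/mol apart, and the methoxy member has the lower barrier.

For the methoxy member the barrier in free energy is 11.4 kcal/mol, for the trifluoromethyl member it is 13.9 kcal/mol: the two lie 2.5 kcal/mol apart, and the methoxy member has the lower barrier.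

Between electronic energy and free energy the two barriers move by -2.0 kcal/mol (the methoxy member) and -2.4 kcal/mol (the trifluoromethyl member); with its sign, as the trifluoromethyl member's barrier less the methoxy member's, the gap reads +2.9 kcal/mol and then +2.5 kcal/mol: a move of 0.4 kcal/mol.

With 329 pairs of 247 reactions of this class counted, the same change of the kind of energy moves a barrier by 1.9 kcal/mol in the median and a pair's gap by 0.2 kcal/mol, sizes without sign; eight of ten gaps move by 0.4 kcal/mol or less; the order that is called in electronic energy, in 129 pairs, stands in free energy in 103, is turned round in none and is too close to call in 26; this pair is one of those counted.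

As for a further pair of this class, what the gap is in electronic energy serves as the estimate in free energy, and eight of ten stay within 0.4 kcal/mol of that; a single barrier is another matter: its median move, 1.9 kcal/mol, is at least twice the gap's, 0.2 kcal/mol; none of these numbers says how accurate the harmonic treatment is.

Here the gap moves by 0.4 kcal/mol, which is within the allowance of 0.4 kcal/mol; the order of the two holds, with the methoxy member the lower in electronic energy as in free energy.

How often such an estimate holds was counted on some computed cases of the class; for further cases it may hold less often.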